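Student: How high is the barrier when this ring comes apart, and what does its transition state look like?

Tutor: Begin with what the forecaster could see, and what it could not. It had the structures, the bonds that change, the level, the medium and the question, and it saw no number of the calculation. Here is the step as drawn: `O=[c:8]1[o:2][c:5](-c2ccc(Oc3ccccc3)s2)[n:3][s:7]1>>O=[C:8]=[O:2].c1ccc(Oc2ccc([C:5]#[N+:3][S-:7])s2)cc1`. As drawn, from left to right, this step is a loss of carbon dioxide from a 1,3,4-oxathiazol-2-one to a nitrile sulfide.

Read the left side with me. The five-membered ring runs O2, C5, N3, S7, C8 and back to O2. C8 carries the exocyclic oxygen of the carbonyl, and C5 carries a second five-membered ring, one with sulfur in it, which bears a phenoxy group. On the right side, C8 and O2 belong to carbon dioxide, while C5, N3 and S7 form a chain with a positive nitrogen and a negative sulfur. Two bonds break: C5-O2 and S7-C8.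

From these drawings the forecaster reasoned that delocalisation in the ring would have to be given up during the climb. It expected the aryl group on C5 to ease the climb somewhat by conjugating with the developing dipole. The forecaster judged the sulfur-carbon bond to be the weaker and longer of the two, and it expected that bond to be stretched further at the transition state than the carbon-oxygen bond. The forecaster thought that O2 would stay conjugated with the carbonyl, and that C8 would already be heading toward linear carbon dioxide. The forecaster concluded that the transition state would be central, with the bond breaking advanced but the fragments unseparated and the carbon dioxide bent. It guessed one figure for each stretched bond and one for the barrier.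

How far do the two bonds stretch? The calculated ring has a C5-O2 distance of 1.37 Å at the reactant end of the path, and the optimised saddle point has a C5-O2 distance of 2.05 Å at the transition state. The forecast of 1.85 Å for C5-O2 was 0.20 Å too short. On the sulfur side the ring has an S7-C8 distance of 1.79 Å at the reactant end of the path, and the saddle point has an S7-C8 distance of 2.14 Å at the transition state. The forecast of 2.35 Å for S7-C8 was 0.21 Å too long.

Next, how far have these bonds come in electronic terms? By bond order is meant the Wiberg bond order in the IAO basis, by charge the IAO charge, at B3LYP-D3(BJ)/def2-SVP. The saddle point shows a C5-O2 bond order of 0.27 at the transition state and an S7-C8 bond order of 0.57. Elsewhere in the ring it shows a C5-N3 bond order of 2.17 and a C8-O2 bond order of 1.53. What of the charges on the atoms losing a partner? O2 carries a charge of -0.30 e on O2 at the reactant end of the path, then a charge of -0.44 e on O2 at the transition state. S7 carries a charge of 0.35 e on S7 at the reactant end of the path, then a charge of 0.12 e on S7 at the transition state.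

Now place the saddle point on the road from reactant to product. C5-O2 has covered 74% of the way to its product bond order, and S7-C8 has covered 45% of the way to its product bond order. The two breaking bonds have made 60% of their change in bond order on average. The blind forecast that the transition state would be central holds: the transition state is central. As for the course of the path, along the path C5-O2 changes before S7-C8, and the path has a single stage.

What remains is the height of the climb. Energies are given in electronic energy at ωB97M-V/def2-TZVP//B3LYP-D3(BJ)/def2-SVP in the gas phase, unless something else is named, and a barrier is counted from the reactant at its lowest located minimum. Across the whole step, the calculation has a 22.1 kcal/mol reaction energy in electronic energy between the separate, relaxed molecules of the two sides at ωB97M-V/def2-TZVP//B3LYP-D3(BJ)/def2-SVP in the gas phase. With the saddle point and the minima on both sides kept as optimised at B3LYP-D3(BJ)/def2-SVP, the barrier in electronic energy above the reactant at its lowest located minimum in the gas phase comes to 33.4 kcal/mol at B3LYP-D3(BJ)/def2-SVP, 33.7 kcal/mol at B3LYP/6-31G(d), 33.4 kcal/mol at B3LYP-D3(BJ)/6-31G(d), 39.5 kcal/mol at ωB97X-D/def2-TZVP and 40.2 kcal/mol at ωB97M-V/def2-TZVP. The blind forecast of 32.0 kcal/mol for the barrier in electronic energy above the reactant at its lowest located minimum at ωB97M-V/def2-TZVP//B3LYP-D3(BJ)/def2-SVP in the gas phase was 8.2 kcal/mol too low.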